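`FC(F)(F)C[C@@:8]1([Cl:3])[N:4]=[N:5]1`

The reacting carbon C8 bears a chlorine atom, Cl3, and a methylene carbon that in turn carries the trifluoromethyl group; the nitrogen atoms N4 and N5 bear no substituent. The reaction as drawn is `FC(F)(F)C[C@@:8]1([Cl:3])[N:4]=[N:5]1>>FC(F)(F)C[C:8][Cl:3].[N:4]#[N:5]`. The step drawn here, read from left to right, is a loss of dinitrogen from a diazirine to a carbene. The reactant, `FC(F)(F)C[C:8]1([Cl:3])[N:4]=[N:5]1`, holds a three-membered ring of one carbon and two nitrogen atoms. The product side has two separate molecules: the carbene `FC(F)(F)C[C:8][Cl:3]` and dinitrogen `[N:4]#[N:5]`. Two bonds break, C8-N4 and C8-N5, and no new bond joins atoms that were apart in the reactant. N4-N5, drawn as a double bond in the ring, is drawn as a triple bond in dinitrogen. In the carbene, C8 has two bonded neighbours, Cl3 and the methylene carbon. Electronic energies in the gas phase are used throughout; the geometries come from B3LYP-D3(BJ)/def2-SVP and stay the same at both levels; reaction energies are differences between the separate, relaxed molecules of the two sides. At M06-2X/def2-TZVP this step's reaction energy is 11.7 kcal/mol; at ωB97M-V/def2-TZVP it is 9.2 kcal/mol; that is a shift of -2.5 kcal/mol. In this class, with 107 steps counted, the same change of level shifts the reaction energy by -2.6 kcal/mol in the median, by -2.9 kcal/mol to -1.8 kcal/mol in eight of ten; among those counted, this step lies inside that span. As to a further step of the class, take 2.6 kcal/mol off its reaction energy at M06-2X/def2-TZVP to estimate the one at ωB97M-V/def2-TZVP, allowing 0.8 kcal/mol, as far as that span reaches from the median; the margin is on the shift between the two levels alone, not on how accurate either level is. For this step the rule yields 11.7 kcal/mol less 2.6 kcal/mol, that is 9.1 kcal/mol, against 9.2 kcal/mol at ωB97M-V/def2-TZVP, a gap of 0.1 kcal/mol, inside the margin.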